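Six atoms make up the ring of reacting atoms at the saddle point of the step `Br[C:1]([CH:5]=[CH2:2])=[CH2:7].CN(C)C(=O)C[CH:3]=[O:8]>>CN(C)C(=O)C[C@H:3]1[CH2:2][CH:5]=[C:1](Br)[CH2:7][O:8]1`: C2, C5, C1 and C7 from the diene, C3 and O8 from the heterodienophile. As drawn, from left to right, this step is a hetero-Diels-Alder reaction of a diene with a heterodienophile. The diene `[CH2:2]=[CH:5][C:1](=[CH2:7])Br` carries bromine on C1, and its two double bonds end in the methylene carbons C2 and C7. The heterodienophile `CN(C)C(=O)C[CH:3]=[O:8]` brings its aldehyde group, made up of C3 and O8, joined through a methylene link to the dimethylamide group. Read from the drawn structures, C2-C3 and C7-O8 are the two new bonds. C2-C5, C1-C7 and C3-O8 each drop to a single bond, and C5-C1 rises to a double bond. The product `CN(C)C(=O)C[C@H:3]1[CH2:2][CH:5]=[C:1](Br)[CH2:7][O:8]1` has a six-membered ring that contains O8, with bromine on C1 and the side chain on C3. The transition state is endo.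

The saddle point and the minima on both sides were optimised at B3LYP-D3(BJ)/def2-SVP, in the gas phase; each other level discussed here is a single point on those structures. How high is the barrier to forming the two new bonds, and what is the reaction energy? How far do these numbers differ when the basis set is exchanged, and when the functional is exchanged as well?

Energies are given in electronic energy at B3LYP-D3(BJ)/def2-SVP in the gas phase and a barrier is counted from the separated molecules, unless something else is named. For the level of the geometry itself, the calculation gives a 19.7 kcal/mol barrier above the separated molecules, in electronic energy at B3LYP-D3(BJ)/def2-SVP in the gas phase. The step as drawn carries a -29.8 kcal/mol reaction energy between the separate, relaxed molecules of the two sides, in electronic energy at B3LYP-D3(BJ)/def2-SVP in the gas phase.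

Now the basis set. A single point on those structures yields an 18.8 kcal/mol barrier above the separated molecules, in electronic energy at B3LYP-D3(BJ)/6-31G(d)//B3LYP-D3(BJ)/def2-SVP in the gas phase. For the reaction, the same single points yield a -29.6 kcal/mol reaction energy between the separate, relaxed molecules of the two sides, in electronic energy at B3LYP-D3(BJ)/6-31G(d)//B3LYP-D3(BJ)/def2-SVP in the gas phase. In electronic energy in the gas phase, the change from B3LYP-D3(BJ)/def2-SVP to B3LYP-D3(BJ)/6-31G(d)//B3LYP-D3(BJ)/def2-SVP moves the barrier, counted from the separated molecules, by 0.9 kcal/mol: the two values count as about the same.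

Now the other functional. A single point on the saddle point returns a 21.8 kcal/mol barrier above the separated molecules, in electronic energy at M06-2X/6-31G(d)//B3LYP-D3(BJ)/def2-SVP in the gas phase. The reaction, in turn, carries a -35.7 kcal/mol reaction energy between the separate, relaxed molecules of the two sides, in electronic energy at M06-2X/6-31G(d)//B3LYP-D3(BJ)/def2-SVP in the gas phase. In electronic energy in the gas phase, the change from B3LYP-D3(BJ)/def2-SVP to M06-2X/6-31G(d)//B3LYP-D3(BJ)/def2-SVP raises the barrier, counted from the separated molecules, by 2.1 kcal/mol.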